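`C/[N:9]=[N+:6](\C)[N-:5]c1c(F)c(F)c(F)c(F)c1F.Cl[C:3]#[CH:8]`

The ring where the bonds change has five atoms at the saddle point, N9, N6, N5, C3 and C8, labelled in the reaction `C/[N:9]=[N+:6](\C)[N-:5]c1c(F)c(F)c(F)c(F)c1F.Cl[C:3]#[CH:8]>>C[N:9]1[N:6](C)[N:5](c2c(F)c(F)c(F)c(F)c2F)[C:3](Cl)=[CH:8]1`. Three of the five come from `C/[N:9]=[N+:6](\C)[N-:5]c1c(F)c(F)c(F)c(F)c1F`, an open chain of nitrogens running N9, N6, N5. N9 is doubly bonded to N6, N6 carries the formal plus charge, N5 carries the formal minus charge, and N6 and N5 are joined by a single bond as drawn. The other two come from `Cl[C:3]#[CH:8]`, chloroethyne, where C3 and C8 are joined by a triple bond. As drawn, from left to right, this step is a 1,3-dipolar cycloaddition of an azimine to an alkyne.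

Now the bookkeeping, for my own later use. Two bonds form, both between the two molecules: N9-C8 and N5-C3. Each end of the nitrogen chain picks up one end of the alkyne: N9 takes the carbon bearing hydrogen, N5 takes the carbon bearing chlorine. No bond breaks. N9-N6 drops to a single bond. C3-C8 is drawn triple on the left and double on the right. The product, `C[N:9]1[N:6](C)[N:5](c2c(F)c(F)c(F)c(F)c2F)[C:3](Cl)=[CH:8]1`, is a closed five-membered ring of three adjacent nitrogens and two carbons, drawn with no formal charges, and its one ring double bond is C3-C8.

Next, what sits on the reacting atoms. N9 bears a methyl group, and so does the middle nitrogen, N6. N5 bears the pentafluorophenyl group, a benzene ring with fluorine on all five of its remaining positions, attached to N5 through its sixth carbon. C3 bears the chlorine and C8 bears the hydrogen. In the product the chlorine on C3 and the pentafluorophenyl group on N5 stand on neighbouring ring atoms, the two methyl groups stand on the neighbouring atoms N9 and N6, and the hydrogen on C8 stands next to the methyl group on N9. All of these groups stay attached as drawn from left to right.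

How far a bond has come means the share that it has made of its change in Wiberg bond order between the path's two ends; energies are electronic, at B3LYP-D3(BJ)/def2-SVP, in the gas phase, counted from the complex of the two partners. The barrier comes to 19.3 kcal/mol, the reaction energy to -52.2 kcal/mol. The saddle point in numbers: N9-C8 1.98 Å (bond order 0.41) and N5-C3 2.48 Å (bond order 0.22). The 158 steps of its class, computed alike, have a median of 30% for how far the two forming bonds have come at the saddle point, and eight of ten lie between 28% and 32%; here it is 30% on the mean: this step lies inside that span. These steps split at their median reaction energy, -51.5 kcal/mol: the more downhill half has its saddle points at a median of 29%, the other half at 30%: within a point of each other: in this class the two halves do not part; this step is of the more downhill half. Its class beside two others computed alike, in the order of their median reaction energies; each gives that median and the median of how far the bonds have come at the saddle points: this step's class, 158 steps: -51.5 kcal/mol, 30%; a propargyl Claisen-type [3,3]-sigmatropic rearrangement to an allene, 120 steps: -24.9 kcal/mol, 38%; an azide-tetrazole ring closure, 382 steps: +0.9 kcal/mol, 36%. Within 2 points of the median of this step's class: there lie eight of ten or more of its steps, and so much a next step of the class has to allow for. At the more reliable ωB97M-V/def2-TZVP the median reaction energy for the azide-tetrazole ring closure would be about -5 kcal/mol in place of +0.9 kcal/mol, so over half of the steps counted for it are downhill, not uphill.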